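`C[n:2]1[n:1][n:3][c:7](-c2ccc(-c3ncco3)cc2)[n:5]1`

The question: which bonds change when this tetrazole loses dinitrogen, how high is the barrier of the step, and what does the step say for a next step of its class? As drawn, the reacting ring carries two groups. N2 bears a methyl group. C7 bears a benzene ring, and the para carbon of that benzene ring bears an oxazole ring, joined through the oxazole carbon that stands between its oxygen and its nitrogen. N1, N3 and N5 bear no substituent. The reaction as drawn is `C[n:2]1[n:1][n:3][c:7](-c2ccc(-c3ncco3)cc2)[n:5]1>>C[N-:2][N+:5]#[C:7]c1ccc(-c2ncco2)cc1.[N:1]#[N:3]`. As drawn, from left to right, this step is a loss of dinitrogen from a 2,5-disubstituted tetrazole to a nitrile imine.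

The tetrazole is a five-membered ring of four nitrogens and one carbon. Going round it from the methyl-bearing nitrogen, the atoms are N2, N1, N3, C7 and N5, and N5 is bonded to N2. Two ring bonds break: C7-N3 and N2-N1. The atoms N1 and N3, bonded to each other, leave as dinitrogen, and N1-N3 is the triple bond of that small molecule. The three atoms N2, N5 and C7 stay joined as an open chain. In this chain, C7-N5 is drawn as a triple bond, N5 carries a positive formal charge, and N2 carries a negative formal charge beside its methyl group. C7 still bears the benzene ring, and the benzene and oxazole rings are drawn alike on both sides of the arrow.

On geometries from B3LYP-D3(BJ)/def2-SVP throughout: electronic energies in the gas phase, with barriers from the reactant at its lowest located minimum. This step's barrier is 44.1 kcal/mol at B3LYP/def2-SVP and 44.0 kcal/mol at B3LYP-D3(BJ)/def2-SVP: it moves by -0.1 kcal/mol. Its class, 171 steps computed alike, has a median of -0.1 kcal/mol for that change, with eight of ten from -0.6 kcal/mol to +0.2 kcal/mol: this step lies inside that span. Between B3LYP/def2-SVP and B3LYP-D3(BJ)/def2-SVP the class's median move is small, -0.1 kcal/mol: on a next step of this class computed alike it is the allowance that counts: 0.5 kcal/mol around the barrier at B3LYP/def2-SVP with the median added, as in eight of ten or more of these steps. On this step itself 44.1 kcal/mol with the median added gives 44.0 kcal/mol, 0.0 kcal/mol from the 44.0 kcal/mol at B3LYP-D3(BJ)/def2-SVP: within that allowance; without the median added the miss is 0.1 kcal/mol; this step is one of the 171 steps counted.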